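`FC(F)(F)[C:8]#[N+:9][O-:6].C/[CH:3]=[CH:7]\c1ccncc1`

A trifluoromethyl group sits on C8, and C8 is bonded to N9, which carries O6; as drawn, N9 bears a positive and O6 a negative formal charge. In the other molecule a double bond joins C3 and C7: C3 bears a methyl group and C7 a pyridine ring. The step as drawn is `FC(F)(F)[C:8]#[N+:9][O-:6].C/[CH:3]=[CH:7]\c1ccncc1>>C[C@@H:3]1[O:6][N:9]=[C:8](C(F)(F)F)[C@@H:7]1c1ccncc1`.

C8 and C7 are joined in the product, and so are O6 and C3, so two bonds form and a ring of five atoms closes: O6, N9, C8, C7, C3. The methyl group now stands on the ring carbon beside O6, the pyridine ring on the ring carbon beside C8, and the trifluoromethyl group stays on C8. C7-C3 drops to a single bond, and C8-N9 drops from a triple to a double bond. The step drawn here, read from left to right, is a 1,3-dipolar cycloaddition of a nitrile oxide to an alkene.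

How high is the barrier to this step, and is there one answer? The saddle point is one structure, yet its height can be quoted in several kinds of energy. Unless something else is named, barriers are counted from the separated molecules and given in electronic energy, in the gas phase, at ωB97M-V/def2-TZVP//B3LYP-D3(BJ)/def2-SVP. On that footing, the calculation finds an 11.2 kcal/mol barrier at ωB97M-V/def2-TZVP//B3LYP-D3(BJ)/def2-SVP in the gas phase, in electronic energy, above the separated molecules.

What does zero-point energy do to that figure? With it included, the climb comes out as an 11.6 kcal/mol barrier at ωB97M-V/def2-TZVP//B3LYP-D3(BJ)/def2-SVP in the gas phase, in electronic energy with zero-point energy, above the separated molecules. Counted as a shift, the barrier, counted from the separated molecules, moves by 0.4 kcal/mol when electronic energy with zero-point energy takes the place of electronic energy at B3LYP-D3(BJ)/def2-SVP in the gas phase: the two values count as about the same.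

Enthalpy is the next kind of energy. How far does it take the figure? The computed value is an 11.4 kcal/mol barrier at ωB97M-V/def2-TZVP//B3LYP-D3(BJ)/def2-SVP in the gas phase, in enthalpy, above the separated molecules. Counted as a shift, the barrier, counted from the separated molecules, moves by 0.2 kcal/mol when enthalpy takes the place of electronic energy at B3LYP-D3(BJ)/def2-SVP in the gas phase: the two values count as about the same.

The activation term that comes next is the difference between the saddle point and its starting point at a chosen temperature and standard state, and it is the quantity that transition state theory ties to a rate constant. How high does the saddle point stand on that scale? The answer here is a 25.2 kcal/mol barrier at ωB97M-V/def2-TZVP//B3LYP-D3(BJ)/def2-SVP in the gas phase, in free energy (harmonic, 1 atm), above the separated molecules. The barrier, counted from the separated molecules, rises by 14.0 kcal/mol when free energy (harmonic, 1 atm) takes the place of electronic energy at B3LYP-D3(BJ)/def2-SVP in the gas phase.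

What changes when the low modes are handled differently? Treating them after Grimme gives a 25.7 kcal/mol barrier at ωB97M-V/def2-TZVP//B3LYP-D3(BJ)/def2-SVP in the gas phase, in free energy (low modes after Grimme, 1 atm), above the separated molecules. The barrier, counted from the separated molecules, rises by 14.5 kcal/mol when free energy (low modes after Grimme, 1 atm) takes the place of electronic energy at B3LYP-D3(BJ)/def2-SVP in the gas phase.

The standard state is the last question: what happens when a concentration replaces a pressure as the reference? The harmonic treatment now gives a 23.3 kcal/mol barrier at ωB97M-V/def2-TZVP//B3LYP-D3(BJ)/def2-SVP in the gas phase, in free energy (harmonic, 1 M), above the separated molecules. As a shift, the barrier, counted from the separated molecules, rises by 12.1 kcal/mol when free energy (harmonic, 1 M) takes the place of electronic energy at B3LYP-D3(BJ)/def2-SVP in the gas phase. The treatment of the low modes after Grimme gives a 23.8 kcal/mol barrier at ωB97M-V/def2-TZVP//B3LYP-D3(BJ)/def2-SVP in the gas phase, in free energy (low modes after Grimme, 1 M), above the separated molecules. As a shift, the barrier, counted from the separated molecules, rises by 12.6 kcal/mol when free energy (low modes after Grimme, 1 M) takes the place of electronic energy at B3LYP-D3(BJ)/def2-SVP in the gas phase.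

Where does the step lead once the ring has closed? The path ends with a reaction energy of -51.0 kcal/mol at ωB97M-V/def2-TZVP//B3LYP-D3(BJ)/def2-SVP in the gas phase, in electronic energy, between the minima at the two ends of the path. The calculation also reports a reaction energy of -40.7 kcal/mol at B3LYP-D3(BJ)/def2-SVP in the gas phase, in electronic energy, between the minima at the two ends of the path.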